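`CC(=O)/[CH:3]=[N+:2](/C)[O-:1].FC(F)(F)[N:8]=[CH2:7]`

An acetyl group and one hydrogen sit on C3 of the nitrone `CC(=O)/[CH:3]=[N+:2](/C)[O-:1]`, a methyl group and the formal positive charge on its N2, and the formal negative charge on O1. The trifluoromethyl group sits on N8 of the imine `FC(F)(F)[N:8]=[CH2:7]`, and C7 is a methylene end with two hydrogens. The reaction as drawn is `CC(=O)/[CH:3]=[N+:2](/C)[O-:1].FC(F)(F)[N:8]=[CH2:7]>>CC(=O)[C@@H:3]1[N:2](C)[O:1][CH2:7][N:8]1C(F)(F)F`. The step drawn here, read from left to right, is a 1,3-dipolar cycloaddition of a nitrone to an imine.

Which bonds change, and between which atoms? Two bonds form, C3-N8 and O1-C7, each joining an atom of the nitrone to an atom of the imine. C3-N2 drops to a single bond, and N8-C7 drops to a single bond.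

What is new in the product `CC(=O)[C@@H:3]1[N:2](C)[O:1][CH2:7][N:8]1C(F)(F)F`? It has a new ring of five atoms. N2 and O1 now carry no formal charge. C3 is a stereocentre as drawn, with N2 and N8 as its ring neighbours. C7 is a methylene group between O1 and N8, and N8 bears three single bonds.

Barriers from the separated molecules, in electronic energy, in the gas phase, on geometries optimised at B3LYP-D3(BJ)/def2-SVP. This step's barrier is 6.0 kcal/mol at M06-2X/def2-TZVP and 5.1 kcal/mol at ωB97M-V/def2-TZVP: it moves by -0.9 kcal/mol. The median move among 65 steps of its class computed alike is -0.7 kcal/mol; eight of ten are found in the span from -1.1 kcal/mol to -0.3 kcal/mol: this step lies inside that span. The ωB97M-V/def2-TZVP barrier of a next step computed alike is estimated from its M06-2X/def2-TZVP barrier by adding the class's median, and 0.4 kcal/mol is the allowance: for eight of ten or more of the counted steps the allowance was enough. Taken as it is, this step's barrier at M06-2X/def2-TZVP misses the one at ωB97M-V/def2-TZVP by 0.9 kcal/mol; counting the median in, the sum is 5.3 kcal/mol, the distance 0.2 kcal/mol: within the allowance. None of the 65 steps counted is this step.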